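How high is the barrier when the substituted ring of this sugar leaves its chair? `O1[C@@H]([C@@H](O)[C@@H]([C@H]([C@H]1[O:2][C@@H:5]1[C@@H:3]([CH2:4]O)[O:9][C@@H:10]([O:8]c2ccc(cc2)CO)[C@@H:11]([C@H:7]1[OH:6])[OH:1])O)O)CO` The drawing holds a pair of six-membered sugar rings joined through O2, and the moving ring runs C10-C11-C7-C5-C3-O9 before closing from O9 back to C10. C10 carries O8, which leads to a benzene ring with a hydroxymethyl group at its opposite end; C11 and C7 carry the hydroxyl oxygens O1 and O6; C5 carries O2, the link to the neighbouring sugar ring; and C3 carries the hydroxymethyl carbon C4. What happens here is a tetrahydropyran ring passing out of its chair. In the chair, O8 on C10 is equatorial, O1 on C11 is equatorial, O6 on C7 is equatorial, O2 on C5 is equatorial and C4 on C3 is equatorial. The neural network potential OrbMol v2 produced both geometries and energies.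

The blind forecast began from that arrangement, judged the chair very comfortable and reasoned that any departure from it carried a real cost. The forecaster pictured the ring crossing a crest shaped like a half-chair, where torsions around C11-C7 and C7-C5 came nearly into eclipse while the substituents swung toward pseudo-axial or flagpole positions. The forecaster took O9 to soften the torsions somewhat and the crowded substituents to add strain. Against that penalty it set better overlap between a lone pair on O9 and the bond from C10 to O8, a preference it thought the electron-poor aryl oxygen strengthened as O8 moved pseudo-axial. It also judged that the chain of hydrogen bonds among O1, O6 and O2 broke during the motion, while the twist form could build new contacts to the neighbouring sugar ring or the oxygen on C4. The neighbouring sugar on O2 was thought to rotate out of the way, adding a little to the crest. The forecaster therefore settled on a barrier somewhat above that of the plain ring and a product well above the chair, as partial recovery of hydrogen bonds did not repay the lost chair stability.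

Barriers count from the first minimum, in gas-phase electronic energy, save where noted. The climb out of the chair costs a barrier of 5.8 kcal/mol in electronic energy and a barrier of 6.9 kcal/mol in free energy at 298 K, Grimme's treatment of low modes. The path started from one starting conformer. The forecast of 10.5 kcal/mol for the barrier in electronic energy was 4.7 kcal/mol too high. The two minima are a chair and a boat-like form. The ring's puckering amplitude goes from 0.56 Å in the chair to 0.54 Å at the top and to 0.71 Å in the boat-like form. The step ends 3.8 kcal/mol above its start in electronic energy. On end minus start in electronic energy the forecaster said 6.0 kcal/mol, which is 2.2 kcal/mol too high. The free energy of the step at 298 K comes to 4.9 kcal/mol. The boat-like form sits behind a barrier of 2.0 kcal/mol in electronic energy for the way back. The potential mimics ωB97M-V/def2-TZVPD. The same treatment covers every atom of the drawing, including the neighbouring sugar ring on O2 and the benzene ring on O8. The opposite chair lies beyond this step and was not computed.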